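Start with what sits on the reacting atoms. In `N[O:2][C:7](N)=O` the oxygen O2 carries an amino group on one side and the carbonyl carbon C7 on the other, and C7 bears a second amino group of its own. In `C[C:1](C)=[CH2:4]` C1 carries two methyl groups and is double-bonded to C4, a bare methylene end. The product as drawn is `C[C:1](C)([O:2]N)[CH2:4][C:7](N)=O`: C1 keeps both methyl groups and now holds O2 with its amino group, while C4 now holds C7 with its carbonyl and amino groups. Reading one side against the other, C4-C7 forms, C1-O2 forms, C7-O2 breaks, and C1-C4 drops to a single bond. The reacting atoms C1, C4, C7 and O2 make a ring of four atoms at the transition state.

The forecaster reasoned that such a transfer would be costly because the double bond and the C7-O2 bond would both have to be largely given up before the new bonds paid anything back. It thought C7 would be a poor partner for an alkene with nothing to activate it. The forecaster expected the two methyl groups to help C1 carry positive charge and the amino group to help C7 in the same way. It judged that O2 would be a reasonable leaving group. The forecaster reasoned that C7 would bind C4 while C7-O2 loosened, and that O2 would swing over to C1 only afterwards. The forecaster concluded that C7-O2 would change ahead of C1-O2. The forecaster expected a path that would run in two stages. The forecaster judged that the transition state would be central because C4-C7 and C7-O2 would each have come a good part of the way there.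

Now to the calculation, where barriers are counted from the complex of the two partners; unless something else is named they are given in electronic energy, in the gas phase, at B3LYP-D3(BJ)/def2-SVP. Bond orders are Wiberg bond orders in the IAO basis. The three bonds to watch are C4-C7, C1-O2 and C7-O2. 4% into the stretch of the path in which the bonds change, the electronic energy at B3LYP-D3(BJ)/def2-SVP in the gas phase stands at 29.7 kcal/mol above the complex of the two partners; C4-C7 is 2.36 Å long (bond order 0.07), C1-O2 is 2.30 Å long (0.03), C7-O2 is 1.42 Å long (0.89).

Where on the path does the transition state lie? The transition state comes at 38% of the stretch of the path in which the bonds change. And what do the three bonds look like there? 38% into the stretch of the path in which the bonds change, the electronic energy at B3LYP-D3(BJ)/def2-SVP in the gas phase stands at 53.0 kcal/mol above the complex of the two partners; C4-C7 is 1.88 Å long (bond order 0.52), C1-O2 is 2.04 Å long (0.28), C7-O2 is 1.60 Å long (0.63). The climb to this point comes out as a barrier in electronic energy above the complex of the two partners at B3LYP-D3(BJ)/def2-SVP in the gas phase that comes to 53.0 kcal/mol. Beside it stands a barrier in electronic energy above the complex of the two partners at ωB97M-V/def2-TZVP//B3LYP-D3(BJ)/def2-SVP in the gas phase that comes to 55.9 kcal/mol. As for the height, the blind forecast of 47.0 kcal/mol for the barrier in electronic energy above the complex of the two partners at B3LYP-D3(BJ)/def2-SVP in the gas phase came out 6.0 kcal/mol too low. The blind forecast that the transition state would be central holds: judged by how far the bond changes have come, the transition state is central.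

Which bond moves when? Along the path C4-C7 changes before C7-O2. Read the midpoints of the three changing bonds next. C4-C7 reaches half of its change at 36% of the stretch of the path in which the bonds change. C1-O2 reaches half of its change at 50% of that stretch, and C7-O2 reaches half of its change at 51% of that stretch. That leaves the sequence of the carbon-oxygen pair. The blind forecast that C7-O2 would change before C1-O2 along the path does not hold: along the path C1-O2 and C7-O2 change together. Now the shape of the path. The forecast that the path would run in two stages does not hold: along the path the bonds change in one stage.

One more place on the path remains, and the thing to look at there is the pair of carbon-oxygen bonds, the one going and the one coming. 98% into the stretch of the path in which the bonds change, the electronic energy at B3LYP-D3(BJ)/def2-SVP in the gas phase stands at 11.9 kcal/mol above the complex of the two partners; C4-C7 is 1.54 Å long (bond order 0.94), C1-O2 is 1.48 Å long (0.88), C7-O2 is 2.12 Å long (0.10). The point at 98% of that stretch is not the path's end: its energy stands 15.2 kcal/mol above the minimum at the product end of the path. The step has a -3.3 kcal/mol reaction energy in electronic energy between the minima at the two ends of the path at B3LYP-D3(BJ)/def2-SVP in the gas phase.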